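`N[C:2](=O)[O:1][C:4]1(O)C[O:9]1`

An amino group and a carbonyl oxygen stand on C2, and a hydroxy group and a methylene group stand on C4, in the step `N[C:2](=O)[O:1][C:4]1(O)C[O:9]1>>N[C:2](=O)[O:9]C[C:4](O)=[O:1]`. A class means here the same pattern of bonds that form, break or change their order, between the same elements; its members are steps of two public data sets, computed anew. The reactant is a neutral carbamate, and its single-bonded oxygen O1 links C2 to C4. C4 is also a member of a three-membered ring, an epoxide built from C4, the methylene carbon and O9. Four single bonds therefore leave C4: to O1, to the hydroxy oxygen, to O9 and to the methylene carbon. Three of its four neighbours are oxygen atoms. O9 bears two single bonds, one to C4 and one to the methylene carbon, and carries no hydrogen. C2 is the carbonyl carbon of the carbamate, with the amino nitrogen, the carbonyl oxygen and O1 as its three neighbours. Between the two structures, one bond forms, two bonds break and one bond changes its order. The new bond C2-O9 forms and C2-O1 breaks, so the carbamoyl unit passes from O1 to O9. In the same step C4-O9 breaks, which opens the three-membered ring, and C4-O1 rises to a double bond. The amino group, the carbonyl oxygen, the hydroxy group and the methylene group stay in place on their atoms. At the saddle point the reacting atoms C2, O1, C4 and O9 form a ring of four atoms. In the product `N[C:2](=O)[O:9]C[C:4](=[O:1])O`, O9 bears the carbamoyl unit, and C4 is the carbon of a carboxylic acid group, with O1 as its doubly bonded oxygen. Gas phase, electronic energies, barriers from the minimum at the reactant end of the path; the geometries come from B3LYP-D3(BJ)/def2-SVP. Between B3LYP/def2-SVP and B3LYP-D3(BJ)/def2-SVP this step's barrier moves by -1.4 kcal/mol: from 41.0 kcal/mol to 39.6 kcal/mol. Of its class 112 steps are computed alike: for them that move has a median of -0.7 kcal/mol, and eight of ten lie between -1.5 kcal/mol and -0.1 kcal/mol: this step lies inside that span. In eight of ten or more of these steps the class's median, added to the barrier at B3LYP/def2-SVP, gave the barrier at B3LYP-D3(BJ)/def2-SVP to within 0.8 kcal/mol: on a next step of the class computed alike allow for that much. For this step the sum is 40.3 kcal/mol and the barrier at B3LYP-D3(BJ)/def2-SVP 39.6 kcal/mol: 0.7 kcal/mol apart, within the allowance; with nothing added the two barriers lie 1.4 kcal/mol apart; this step is itself among the 112 steps counted.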